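Every bond stays in place across this step, and the drawing of the end repeats the drawing of the start. Ring atoms, substituents and the stereocentre of the last example all keep their connections. Each shows the passage of two joined aromatic rings through one plane. The examples below all carry a difluorophenyl ring as the turning partner, with its fluorines at the same positions in all but the first case. The neural network potential OrbMol v2 provided both geometries and energies.

The first example is `[c:6]1(F)[c:4](-[c:5]2[n:7]3[n:8]c(c(c3cn[n:2]2)-c2ccccc2F)OCc2n(C)ncn2)[cH:3]c(cc1)F`, compound P. Its core is a fused pair of aromatic rings that also holds a fluorophenyl ring and, through a methyleneoxy link, a methyl-substituted triazole. The difluorophenyl ring hangs on this core by the bond C5-C4. Around C5-C4 of compound P, N7 belongs to a fused ring, N2 is bare, C6 bears a fluorine and C3 bears a hydrogen.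

The second example is `C1(C)([CH2:13][c:11]2[n:15](-[c:14]3[cH:12]cc(F)c[c:16]3F)[n:10]c(C)c2C(C1)=O)C`, compound Q, a methyl-substituted pyrazole fused to a carbocycle that holds a ketone and a carbon with paired methyl groups. The bond N15-C14 joins a pyrazole nitrogen to the difluorophenyl ring. Next to the axis of compound Q, N10 is bare, C11 belongs to a fused ring, C12 bears a hydrogen and C16 bears a fluorine.

The third example is `c1(c[c:21](F)[c:18]([cH:19]c1)-[n:22]1[cH:24]c(c(=O)c2[c:17]1c([O:23]C)c(N1CC([C@@H](N)CC1)(C)C)c(c2N)F)C(O)=O)F`, compound R, a quinolone with a carboxylic acid, an amino group, a ring fluorine, a methoxy group and a substituted aminopiperidine. The bond N22-C18 joins the quinolone nitrogen to the difluorophenyl ring. Around N22-C18 of compound R, C24 bears a hydrogen, C17 belongs to a fused ring, C19 bears a hydrogen and C21 bears a fluorine.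

These molecules differ in more than the groups beside the axis. How do the barriers of these turns rank?

At the top of the barrier N7 of compound P faces C3 and N2 faces C6. At the top of the barrier the twist of one ring against the other of compound P comes to 2°; it is about 55° in the starting form and about 55° in the final form. At the top of the barrier, where N7 of compound P meets C3, N8···H3 is down to 2.10 Å. Numbers mean gas-phase electronic energy, counted from the starting minimum. This passage carries a 4.7 kcal/mol barrier for compound P. Each barrier comes from one starting conformer only. The end of compound P lies 1.2 kcal/mol above the start.

At the top of the barrier C11 of compound Q faces C12 and N10 faces C16. The angle between the two ring planes of compound Q moves from about 50° through 8° at the top of the barrier to about 65°. Where C11 of compound Q passes C12, H13···H12 closes to 1.85 Å at the top of the barrier. The passage of the pyrazole example presents a 9.9 kcal/mol barrier for compound Q. The end of compound Q lies 1.7 kcal/mol above the start. The potential imitates ωB97M-V in def2-TZVPD.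

At the top of the barrier C17 of compound R faces C19 and C24 faces C21. The twist about N22-C18 of compound R is about 60° in the starting form, 17° at the top of the barrier and about 70° in the final form. Where C17 of compound R passes C19, the nearest approach is O23···H19 at 2.10 Å. The quinolone example turns over a saddle point 15.3 kcal/mol above the start for compound R. The end of compound R lies at 0.1 kcal/mol against the start, which counts as level. One transition state was found in each molecule, and others may exist. The energies above now answer the question of order. Ranked by rising barrier: compound P, compound Q, compound R.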